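Let us start with what stands on the board. The ring `OC[c:9]1[n:5][n:10][cH:1][n:7][n:6]1` has six atoms, four of them nitrogen. C9 carries the hydroxymethyl group and sits between N5 and N6. C1 carries only a hydrogen and sits between N7 and N10. The alkyne `[CH:4]#[C:3]C` has a methyl group on C3, and C4 is the terminal carbon with its hydrogen. We write the step with its labels: `OC[c:9]1[n:5][n:10][cH:1][n:7][n:6]1.C[C:3]#[CH:4]>>C[C:3]1=[CH:4][C@:9]2(CO)[N:5]=[N:10][C@H:1]1[N:7]=[N:6]2`.

As drawn, from left to right, this step is a Diels-Alder reaction of an azine with an alkyne.

Two bonds form, C9-C4 and C1-C3. In the drawn adduct N5-N10, N6-N7 and C4-C3 are double bonds.

What would one expect from these structures alone? The forecaster reasoned that the hydroxymethyl group would neither activate nor deactivate the ring strongly. It reasoned that the methyl group on the alkyne would raise its donor ability a little. From these two points the forecaster inferred a value for the barrier. The forecaster argued that C4 would carry the larger share of the occupied orbital that donates into the ring. It argued that the methyl group could stabilise positive charge building on the unbonded C3. Both effects should point the same way, and C9-C4 should change before C1-C3. The forecaster expected a single transition state and one continuous motion, with one stage in all. It pictured that transition state as central, at intermediate bond lengths.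

Now we open the calculation and walk the path from the reactant end. Here the level is B3LYP-D3(BJ)/def2-SVP in the gas phase, energies are told in electronic energy and a barrier is measured from the complex of the two partners, save where something else is named. By bond order is meant the Wiberg bond order in the IAO basis.

Our eyes go to C9 and C4, and to C1 and C3. 2% of the way along the stretch of the path in which the bonds change, the electronic energy at B3LYP-D3(BJ)/def2-SVP in the gas phase lies 8.7 kcal/mol above the complex of the two partners; C9-C4 measures 2.53 Å (bond order 0.07), C1-C3 measures 2.67 Å (0.05).

Where does the transition state lie? The transition state comes at 42% of the stretch of the path in which the bonds change.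

How high does it stand? The calculation gives a 20.3 kcal/mol barrier at ωB97M-V/def2-TZVP//B3LYP-D3(BJ)/def2-SVP in the gas phase, in electronic energy, above the complex of the two partners. Alongside it we write a 19.0 kcal/mol barrier at B3LYP-D3(BJ)/def2-SVP in the gas phase, in electronic energy, above the complex of the two partners. The blind forecast of 21.0 kcal/mol for the barrier in electronic energy above the complex of the two partners at B3LYP-D3(BJ)/def2-SVP in the gas phase was 2.0 kcal/mol too high, which counts as a hit.

On the place of the saddle point, the blind forecast that the transition state would be central does not hold: the two forming bonds have made 31% of their change in bond order at the transition state, on average: by that measure (under 40% early, over 60% late) it is early; where it lies on the way, in per cent of the stretch, is another measure.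

Do C9-C4 and C1-C3 change together or one after the other? C9-C4 reaches half of its change at 53% of the stretch of the path in which the bonds change, and C1-C3 reaches half of its change at 58% of that stretch. The blind forecast that C9-C4 would change before C1-C3 along the path stays open: the calculation does not settle it.

Regarding the shape of the path, the forecast that the path would run in one stage holds: the path has a single stage.

We return to C9-C4 and C1-C3 for a further point. 49% of the way along the stretch of the path in which the bonds change, the electronic energy at B3LYP-D3(BJ)/def2-SVP in the gas phase lies 18.3 kcal/mol above the complex of the two partners; C9-C4 measures 2.03 Å (bond order 0.45), C1-C3 measures 2.17 Å (0.37).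

At 49% of that stretch the path is not yet at its end: the energy there lies 50.5 kcal/mol above the minimum at the product end of the path. The calculation puts the step at a reaction energy of -32.2 kcal/mol at B3LYP-D3(BJ)/def2-SVP in the gas phase, in electronic energy, between the minima at the two ends of the path.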